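`F[C:8]F.CCC(=O)[C:3](C)=[CH2:2]>>CCC(=O)[C@:3]1(C)[C:8](F)(F)[CH2:2]1`

`F[C:8]F.COC(OC)[C:3](C)=[CH2:2]>>COC(OC)[C@@:3]1(C)[C:8](F)(F)[CH2:2]1`

As drawn, from left to right, either reaction is an addition of a singlet carbene to an alkene (cyclopropanation).

Common to the propanoyl member and the dimethoxymethyl member are the carbene `F[C:8]F`, whose carbon C8 carries two fluorine atoms, and the alkene unit: a terminal methylene carbon C2 doubly bonded to C3, which bears a methyl group. In both reactions C8-C2 and C8-C3 form, and C2-C3 drops to a single bond. No bond is drawn as breaking. The one group that is changed stands directly on C3, an atom of the reacting double bond and one end of the new bond C8-C3. In the propanoyl member, the alkene is the enone `[CH2:2]=[C:3](C)C(=O)CC`: a carbonyl carbon is attached to C3, and the same carbonyl carbon carries an ethyl group. In the dimethoxymethyl member, the alkene is the acetal `[CH2:2]=[C:3](C)C(OC)OC`: the carbon attached to C3 bears one hydrogen and two methoxy groups. Each product is a cyclopropane, `CCC(=O)[C@@:3]1(C)[CH2:2][C:8]1(F)F` for the propanoyl member and `COC(OC)[C@:3]1(C)[CH2:2][C:8]1(F)F` for the dimethoxymethyl member, its ring made up of C2, C3 and C8. In either ring, C8 carries both fluorine atoms, C2 carries two hydrogens, and C3 carries the methyl group and the changed group.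

The zero of both barriers is the separated molecules; the kind of energy and the medium stay the same throughout: electronic energy, in the gas phase; one set of geometries, from B3LYP-D3(BJ)/def2-SVP, serves both levels; a gap is called only where it is larger than 1.0 kcal/mol. The propanoyl member comes to a barrier of 5.5 kcal/mol at M06-2X/def2-TZVP, the dimethoxymethyl member to one of 4.4 kcal/mol, a gap of 1.1 kcal/mol with the dimethoxymethyl member as the lower. The propanoyl member's barrier stands at 7.6 kcal/mol and the dimethoxymethyl member's at 6.9 kcal/mol at ωB97M-V/def2-TZVP: the two lie 0.7 kcal/mol apart, too close to call. From M06-2X/def2-TZVP to ωB97M-V/def2-TZVP the propanoyl member's barrier moves by +2.1 kcal/mol and the dimethoxymethyl member's by +2.5 kcal/mol; the gap, the dimethoxymethyl member's barrier less the propanoyl member's, goes from -1.1 kcal/mol to -0.7 kcal/mol: a move of 0.4 kcal/mol. For the 104 pairs counted in this class, which 75 reactions make up, the same change of level moves a barrier by 2.3 kcal/mol in the median and a pair's gap by 0.1 kcal/mol, sizes without sign; eight of ten gaps move by 0.2 kcal/mol or less; counted over the 74 pairs whose gap is called at M06-2X/def2-TZVP: the same order at ωB97M-V/def2-TZVP in 69, the other order in none, too close to call in 5; this pair is one of those counted. Where a further pair of the class comes in, the estimate of the gap at ωB97M-V/def2-TZVP is the gap at M06-2X/def2-TZVP, to within 0.2 kcal/mol in eight cases of ten; a barrier by itself moves by 2.3 kcal/mol in the median, at least twice as far as a gap (0.1 kcal/mol); the 0.2 kcal/mol comes from the spread of the gaps' moves and says nothing of the error of either level. For this pair the gap's move is 0.4 kcal/mol: beyond the 0.2 kcal/mol that covers eight cases of ten; the dimethoxymethyl member has the lower barrier at M06-2X/def2-TZVP; at ωB97M-V/def2-TZVP the two are too close to call.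

How often such an estimate holds was counted on some computed cases of the class; for further cases it may hold less often.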